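`O=[C:7]=[CH:9]Cl.FC(F)(F)[CH:5]=[O:1]`

Two bonds have to be made in this step: C9-C5 forms between the chlorine-bearing carbon of the ketene `O=[C:7]=[CH:9]Cl` and the carbonyl carbon of the aldehyde `[O:1]=[CH:5]C(F)(F)F`, and C7-O1 forms between the central ketene carbon and the aldehyde oxygen. C9-C7 drops to a single bond, and C5-O1 drops to a single bond. The product `O=[C:7]1[O:1][C@H:5](C(F)(F)F)[C@H:9]1Cl` is a four-membered ring of C7, C9, C5 and O1, with the carbonyl oxygen on C7, the chlorine on C9 and the trifluoromethyl group on C5. The saddle point and the minima on both sides were optimised at B3LYP-D3(BJ)/def2-SVP; every other level named here is a single point on those geometries. How high is the barrier to this ring closure at each level? What does each change of level do to it? And what becomes of the energy of the whole step?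

Energies are given in electronic energy at B3LYP-D3(BJ)/def2-SVP in the gas phase, unless something else is named, and a barrier is counted from the separated molecules. The two levels that change the basis set come first. For the first of them, the calculation finds that in electronic energy in the gas phase, the change from B3LYP-D3(BJ)/def2-SVP to B3LYP-D3(BJ)/6-31G(d)//B3LYP-D3(BJ)/def2-SVP lowers the barrier, counted from the separated molecules, by 1.6 kcal/mol. For the second, in electronic energy in the gas phase, the change from B3LYP-D3(BJ)/def2-SVP to B3LYP-D3(BJ)/def2-TZVP//B3LYP-D3(BJ)/def2-SVP raises the barrier, counted from the separated molecules, by 2.6 kcal/mol. The remaining level changes the functional and keeps the basis set of the geometry's own level. There, in electronic energy in the gas phase, the change from B3LYP-D3(BJ)/def2-SVP to ωB97X-D/def2-SVP//B3LYP-D3(BJ)/def2-SVP raises the barrier, counted from the separated molecules, by 4.3 kcal/mol. What are the barriers themselves? Level by level, the barrier in electronic energy above the separated molecules in the gas phase, always with the saddle point and the minima on both sides as optimised at B3LYP-D3(BJ)/def2-SVP, comes to 12.1 kcal/mol at B3LYP-D3(BJ)/def2-SVP, 10.5 kcal/mol at B3LYP-D3(BJ)/6-31G(d), 14.7 kcal/mol at B3LYP-D3(BJ)/def2-TZVP and 16.4 kcal/mol at ωB97X-D/def2-SVP.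

The same levels also price the whole step, from the separate molecules `O=C=CCl` and `O=CC(F)(F)F` to the ring `O=C1O[C@H](C(F)(F)F)[C@H]1Cl`. Closing the four-membered ring comes, in the calculation, with a reaction energy of -42.2 kcal/mol in electronic energy between the separate, relaxed molecules of the two sides at B3LYP-D3(BJ)/def2-SVP in the gas phase. The first change of basis set brings a reaction energy of -43.3 kcal/mol in electronic energy between the separate, relaxed molecules of the two sides at B3LYP-D3(BJ)/6-31G(d)//B3LYP-D3(BJ)/def2-SVP in the gas phase. The second brings a reaction energy of -35.6 kcal/mol in electronic energy between the separate, relaxed molecules of the two sides at B3LYP-D3(BJ)/def2-TZVP//B3LYP-D3(BJ)/def2-SVP in the gas phase. The change of functional brings a reaction energy of -47.0 kcal/mol in electronic energy between the separate, relaxed molecules of the two sides at ωB97X-D/def2-SVP//B3LYP-D3(BJ)/def2-SVP in the gas phase.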